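`CC(C)C[N+:9]([BH-:6](C)C)=[CH2:2]`

One bond has to be made and one broken among H6, C2 and B6 in `CC(C)C[N+:9]([BH-:6](C)C)=[CH2:2]>>CC(C)C[N:9]([B:6](C)C)[CH3:2]`. As drawn, from left to right, this step is a hydride shift from boron to carbon in the Lewis adduct of a borane and an imine. The step starts from the Lewis adduct of the borane and the imine, and the B-N bond stays; the saddle point and the path are computed here for that adduct alone, in the gas phase. In the reactant, B6 carries the formal negative charge and holds H6, two methyl groups and N9. N9 carries the formal positive charge and holds B6, an isobutyl group and C2, a methylene carbon joined to it by a double bond. The isobutyl group is attached to N9 through its own methylene carbon, next to a carbon bearing two methyl groups. H6-C2 forms and B6-H6 breaks, as H6 passes from B6 to C2. C2-N9 drops to a single bond. The product carries no formal charge; C2 is a methyl group on N9, and B6 is bonded to three atoms: N9 and two methyl carbons. Nothing was optimised in a solvent model: the gas-phase geometries are kept, and the energy in such a model is computed on them as they are; as its zero a barrier has the reactant at its lowest located minimum; barriers are told in electronic energy, at B3LYP-D3(BJ)/def2-SVP. This step's barrier stands at 28.0 kcal/mol in the gas phase and at 29.3 kcal/mol in a conductor-like polarizable continuum model of toluene, a shift of +1.3 kcal/mol with the change of medium. Across the 108 steps counted in this class, eight of ten shifts lie from +1.0 kcal/mol to +1.8 kcal/mol, around a median of +1.4 kcal/mol; this step belongs to those counted and lies within that span. When a further step of the class is taken up, to get the barrier in the conductor-like model of toluene, add 1.4 kcal/mol to the one in the gas phase, plus or minus 0.4 kcal/mol, the span's greatest distance from the median; no error of a continuum model is in that margin, only the spread of the shift. Worked through for this step, 28.0 kcal/mol plus 1.4 kcal/mol equals 29.4 kcal/mol; the barrier computed in the conductor-like model of toluene is 29.3 kcal/mol, and that leaves 0.1 kcal/mol, inside the margin; without the 1.4 kcal/mol of the rule the gap is 1.3 kcal/mol.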